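Look at what sits around the reacting atoms in `CS[C:5]1=[C:8](C)[C@@H:10]2[C:1](C)=[CH:6][C@H:3]1[C:2](=O)[O:11]2>>CS[c:5]1[cH:3][cH:6][c:1](C)[cH:10][c:8]1C.O=[C:2]=[O:11]`: C3 and C10 are the two bridgeheads, each bearing one hydrogen, and C2 is a carbonyl carbon joined to C3 and to the ring oxygen O11, which is bonded to C10. The step drawn here, read from left to right, is a retro-Diels-Alder loss of carbon dioxide from the bicyclic adduct of a 2-pyrone and an alkyne. What links the bridgeheads? You can count three two-atom bridges: C2 with O11, the double bond C5=C8, and the double bond C1=C6. C5 stands next to C3 and carries the methylthio group; C8 stands next to C10 and carries a methyl group. C1, also next to C10, carries a methyl group, and C6, next to C3, carries a hydrogen. Which bonds break? Two of them: C3-C2 and C10-O11. The bridge of C2 and O11 leaves as carbon dioxide, in which O11-C2 rises to a double bond. And what is new in `CS[c:5]1[cH:3][cH:6][c:1](C)[cH:10][c:8]1C`? The six carbons C1, C3, C5, C6, C8 and C10 now make up a benzene ring, with C3 and C10 as ring carbons that each bear a hydrogen. Both barriers are electronic energies in the gas phase, counted from the reactant at its lowest located minimum, on geometries from B3LYP-D3(BJ)/def2-SVP. -1.5 kcal/mol: by so much this step's barrier moves from B3LYP-D3(BJ)/def2-SVP, 13.9 kcal/mol, to B3LYP-D3(BJ)/def2-TZVP, 12.4 kcal/mol. Eight of ten of the 357 steps of its class computed alike show a move between -2.0 kcal/mol and -1.3 kcal/mol, with a median of -1.6 kcal/mol: this step lies inside that span. What to allow for on a next step of this class computed alike: 0.4 kcal/mol around the barrier at B3LYP-D3(BJ)/def2-SVP with the class's median added, as in eight of ten or more of these steps. 1.5 kcal/mol is this step's miss with nothing added, 0.1 kcal/mol its miss with the median added (13.9 kcal/mol gives 12.3 kcal/mol, against 12.4 kcal/mol at B3LYP-D3(BJ)/def2-TZVP); the second is within the allowance. The 357 steps counted include this step.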